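Looking at `Fc1c(F)c(F)c([N:6]=[N+:3]=[N-:8])c(F)c1F.CN(C)C(=O)[C:2]#[N:4]>>CN(C)C(=O)[c:2]1[n:6](-c2c(F)c(F)c(F)c(F)c2F)[n:3][n:8][n:4]1`, which bonds have to be made, and how high is the barrier of this step?

Two bonds have to be made: N6-C2 and N8-N4. As drawn, from left to right, this step is a 1,3-dipolar cycloaddition of an organic azide to a cyano group. Take the azide molecule. Its chain of three nitrogens runs N6, N3, N8, with a double bond drawn between each neighbouring pair. N3 carries the formal positive charge and N8, the terminal atom, carries the formal negative charge. N6 is attached to a six-membered carbon ring, and each of the other five ring carbons bears a fluorine atom. The second molecule holds the cyano group, with C2 triple-bonded to the terminal atom N4. C2 is attached to the carbonyl carbon of a dimethylamide group, whose nitrogen carries two methyl groups. Now pair the ends of the two reacting units. N6, the substituted end of the azide, joins C2, the carbon of the cyano group. N8, the unsubstituted end, joins N4, the nitrogen of the cyano group. What is new in the product is a five-membered ring of one carbon and four nitrogens, closed through C2, N6, N3, N8 and N4. On that ring, C2 bears the dimethylamide carbonyl and N6 bears the fluorinated ring, while N3, N8 and N4 carry no substituent.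

Electronic energies in the gas phase, barriers from the separated molecules; both levels on geometries from B3LYP-D3(BJ)/def2-SVP. At B3LYP-D3(BJ)/def2-SVP this step's barrier is 15.0 kcal/mol, at ωB97M-V/def2-TZVP 19.5 kcal/mol: a move by +4.5 kcal/mol. For that change the class's median is +5.5 kcal/mol over 31 steps computed alike; eight of ten lie between +4.8 kcal/mol and +8.6 kcal/mol; this step lies under the lower end of that span. For a next step computed alike, put the ωB97M-V/def2-TZVP barrier at the B3LYP-D3(BJ)/def2-SVP barrier plus the class's median, allowance 3.1 kcal/mol: eight of ten or more of the steps counted came within the allowance. With no median added, this step's two barriers, 15.0 kcal/mol and 19.5 kcal/mol, are 4.5 kcal/mol apart; the median puts the sum at 20.5 kcal/mol, a distance of 1.0 kcal/mol: within the allowance; that allowance is the span's longer side from the median: a step can lie beyond the end nearer the median and within the allowance. This step belongs to the 31 steps counted.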